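Question: for the exo cycloaddition of `C=C/C=C/Cl` with `COC1=CCCC1=O`, how high is the barrier, and how does the answer depend on what is meant by that word?

Start with the drawn structures. In the diene `Cl/[CH:6]=[CH:2]/[CH:4]=[CH2:7]` the chlorine sits on the terminal carbon C6, and the other terminus, C7, is a plain methylene end. In the five-membered ring of `CO[C:8]1=[CH:5]CCC1=O` the methoxy group sits on C8, which is also joined to the carbonyl carbon, and C5 bears one hydrogen. C7-C8 forms and C6-C5 forms. C4-C2 rises to a double bond, while C6-C2, C4-C7 and C8-C5 drop to single bonds. The product is `CO[C@]12CC=C[C@H](Cl)[C@H]1CCC2=O`. At the transition state the reacting atoms form a ring of six atoms, and the arrangement is exo.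

The forecaster reasoned that the ketone next to the C8-C5 double bond should help the addition. It reasoned that the methoxy group on C8 would push electron density back and cancel part of that help. The forecaster expected an added cost from C8 becoming a carbon with four non-hydrogen neighbours. For the reaction energy, the forecaster expected a large release from trading two pi bonds for two sigma bonds, and it thought that the new ring fusion and the lost enone conjugation would trim it.

A convention comes before any energy: the level is ωB97M-V/def2-TZVP//B3LYP-D3(BJ)/def2-SVP in the gas phase and the energies are given in electronic energy, unless something else is named; a barrier is counted from the separated molecules. For this saddle point the calculation gives a barrier of 21.4 kcal/mol in electronic energy above the separated molecules at ωB97M-V/def2-TZVP//B3LYP-D3(BJ)/def2-SVP in the gas phase. The blind forecast of 27.0 kcal/mol for the barrier in electronic energy above the separated molecules at ωB97M-V/def2-TZVP//B3LYP-D3(BJ)/def2-SVP in the gas phase lies 5.6 kcal/mol over the calculated value. The product side is reached with a reaction energy of -39.9 kcal/mol in electronic energy between the separate, relaxed molecules of the two sides at ωB97M-V/def2-TZVP//B3LYP-D3(BJ)/def2-SVP in the gas phase. On that quantity, the blind forecast of -30.0 kcal/mol for the reaction energy in electronic energy between the separate, relaxed molecules of the two sides at ωB97M-V/def2-TZVP//B3LYP-D3(BJ)/def2-SVP in the gas phase lies 9.9 kcal/mol over the calculated value.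

Now the kind of energy. With zero-point energy the same saddle point has a barrier of 22.9 kcal/mol in electronic energy with zero-point energy above the separated molecules at ωB97M-V/def2-TZVP//B3LYP-D3(BJ)/def2-SVP in the gas phase. As an enthalpy it is a barrier of 22.1 kcal/mol in enthalpy above the separated molecules at ωB97M-V/def2-TZVP//B3LYP-D3(BJ)/def2-SVP in the gas phase. The free energy comes out as a barrier of 36.8 kcal/mol in free energy (harmonic, 1 atm) above the separated molecules at ωB97M-V/def2-TZVP//B3LYP-D3(BJ)/def2-SVP in the gas phase. The treatment of low modes after Grimme places each vibration's entropy between that of a harmonic oscillator and that of a free rotor, closer to the rotor the softer the vibration, while zero-point energy and enthalpy stay harmonic. Treated that way, the step has a barrier of 37.2 kcal/mol in free energy (low modes after Grimme, 1 atm) above the separated molecules at ωB97M-V/def2-TZVP//B3LYP-D3(BJ)/def2-SVP in the gas phase. With the other standard state it has a barrier of 35.3 kcal/mol in free energy (low modes after Grimme, 1 M) above the separated molecules at ωB97M-V/def2-TZVP//B3LYP-D3(BJ)/def2-SVP in the gas phase.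

Finally the level of theory: with the saddle point and the minima on both sides kept as optimised at B3LYP-D3(BJ)/def2-SVP, the barrier in electronic energy above the separated molecules in the gas phase comes to 13.3 kcal/mol at B3LYP-D3(BJ)/def2-SVP, 21.1 kcal/mol at M06-2X/def2-TZVP, 17.8 kcal/mol at ωB97X-D/def2-SVP, 22.8 kcal/mol at ωB97X-D/def2-TZVP and 21.4 kcal/mol at ωB97M-V/def2-TZVP.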